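What becomes of the bonds in this step, and how high is its barrier?

Start with what sits at the reacting atoms in `CC(C)c1cc[n:7]cc1.[CH2:3]1[O:8][O:5]1>>CC(C)c1cc[n+:7]([O-:8])cc1.[CH2:3]=[O:5]`: N7 is the ring nitrogen of the pyridine, it bears no substituent, and a ring carbon with one hydrogen stands on each side of it. The isopropyl group stands on the ring carbon opposite N7.

The step drawn here, read from left to right, is an oxidation of a pyridine at nitrogen to its N-oxide by a dioxirane.

The partner is a ring of three atoms, one carbon and two oxygens. Its carbon, C3, bears two hydrogens and is bonded to both O8 and O5, and these two oxygens are bonded to each other and carry no further group.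

Now follow O8. The N7-O8 bond forms, O8-O5 breaks and O8-C3 breaks. O5-C3 rises to a double bond, and C3 and O5 leave as `C=O`. N7 now bears O8 and a formal positive charge; O8, bonded to N7 alone, bears a formal negative charge.

The geometries come from B3LYP-D3(BJ)/def2-SVP; the barriers, electronic energies in the gas phase, count from the separated molecules. From M06-2X/def2-TZVP to ωB97M-V/def2-TZVP this step's barrier goes from 23.0 kcal/mol to 19.6 kcal/mol: by -3.4 kcal/mol. Computed alike, 33 steps of its class show a median move of -3.4 kcal/mol; the middle eight tenths reach from -3.6 kcal/mol to -3.2 kcal/mol: this step lies inside that span. What carries over to a next step computed alike is the barrier at M06-2X/def2-TZVP plus the class's median, with an allowance of 0.2 kcal/mol, as an estimate of the barrier at ωB97M-V/def2-TZVP: no fewer than eight of ten counted steps lay within the allowance. By themselves this step's two barriers differ by 3.4 kcal/mol; counting the median in, the sum is 19.6 kcal/mol, the distance 0.0 kcal/mol: within the allowance. None of the 33 steps counted is this step.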